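Two bonds have to be made in `CC[N+:8](=[CH2:4])[O-:6].N#CC[CH:2]=[CH2:5]>>CC[N:8]1[CH2:4][CH2:5][C@@H:2](CC#N)[O:6]1`, C4-C5 and O6-C2, while C4-N8 and C5-C2, both drawn double, each drops to a single bond. As drawn, from left to right, this step is a 1,3-dipolar cycloaddition of a nitrone to an alkene. On the left stands the nitrone `[CH2:4]=[N+:8]([O-:6])CC`: N8 bears an ethyl group and a formal positive charge, and it is joined by a double bond to the methylene carbon C4 and by a single bond to O6, which bears a formal negative charge. Its partner `[CH2:5]=[CH:2]CC#N` is a terminal alkene: C5 is the methylene end, and C2 bears one hydrogen and a cyanomethyl group, whose methylene carbon links C2 to the cyano group. On the right stands `CC[N:8]1[CH2:4][CH2:5][C@@H:2](CC#N)[O:6]1`, an isoxazolidine, with a saturated ring of five atoms that runs N8, C4, C5, C2, O6 and back to N8. N8 and O6 carry no formal charge in this product. C2 is a stereocentre, drawn with one configuration, and its four substituents are O6, C5, the cyanomethyl group and a hydrogen. The comparison is of electronic energies in the gas phase; by reaction energy is meant the difference between the separate, relaxed molecules of the two sides; both levels are run on one set of geometries, from B3LYP-D3(BJ)/def2-SVP. At M06-2X/def2-TZVP this step's reaction energy is -35.3 kcal/mol; at ωB97M-V/def2-TZVP it is -36.4 kcal/mol; that is a shift of -1.1 kcal/mol. For this class (482 counted steps), shifts run from -2.5 kcal/mol to -0.8 kcal/mol in eight cases of ten, with a median of -1.6 kcal/mol; this step, one of those counted, lies inside that span. As to a further step of the class, the estimate of the reaction energy at ωB97M-V/def2-TZVP is the value at M06-2X/def2-TZVP less 1.6 kcal/mol, usually to within 0.9 kcal/mol (how far the span above reaches from its median); the margin tells how well the one level can stand in for the other in this class, not how accurate either is. This step by the rule: -35.3 kcal/mol less 1.6 kcal/mol comes to -36.9 kcal/mol; the calculation at ωB97M-V/def2-TZVP has -36.4 kcal/mol; the difference, 0.5 kcal/mol, is inside the margin.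

How often such an estimate holds was counted on some computed cases of the class; for further cases it may hold less often.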